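`CC(=O)/[CH:6]=[N+:4](/C)[O-:8].CCOC[C:9]#[CH:5]`

A: How high is the barrier of this step, and how far does that number differ from one level of theory to another?

B: Begin with the ring of atoms in which the bonds change: it is made up of C6, N4, O8, C9 and C5. Here is the step as drawn: `CC(=O)/[CH:6]=[N+:4](/C)[O-:8].CCOC[C:9]#[CH:5]>>CCOC[C:9]1=[CH:5][C@@H:6](C(C)=O)[N:4](C)[O:8]1`. As drawn, from left to right, this step is a 1,3-dipolar cycloaddition of a nitrone to an alkyne.

Read the left side. C6 carries a hydrogen and a carbonyl group and is doubly bonded to N4. N4 carries a methyl group and a positive charge, and O8 on it carries a negative charge. In the other molecule, C5 is the terminal carbon of the triple bond, with one hydrogen, and C9 carries the ethoxymethyl chain. On the right, two bonds form, C6-C5 and O8-C9, and the formal charges are gone. C6-N4 drops to a single bond, and C5-C9 is drawn double, in a five-membered ring.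

At the saddle point the reacting atoms form a ring of five atoms, and the carbonyl group on C6 is s-trans, its oxygen on the side of its bond to C6 away from the double bond C6-N4. That structure and the minima on both sides were optimised at B3LYP-D3(BJ)/def2-SVP, and each other level is a single point on those geometries. Three questions are open. How high is the saddle point at the geometry's own level? What do the two other levels give? And how far, and which way, does each stand from the first number?

The level is B3LYP-D3(BJ)/def2-SVP in the gas phase, the energies are given in electronic energy and a barrier is counted from the separated molecules, unless something else is named. The climb to the saddle point comes out as a barrier of 7.4 kcal/mol in electronic energy above the separated molecules at B3LYP-D3(BJ)/def2-SVP in the gas phase. The first single-point level gives a barrier of 10.0 kcal/mol in electronic energy above the separated molecules at PBE0-D3(BJ)/def2-TZVP//B3LYP-D3(BJ)/def2-SVP in the gas phase. The second single-point level gives a barrier of 9.7 kcal/mol in electronic energy above the separated molecules at ωB97X-D/def2-SVP//B3LYP-D3(BJ)/def2-SVP in the gas phase.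

Now the two sides of the equation, reactants and product. The geometry's own level assigns the step a reaction energy of -48.7 kcal/mol in electronic energy between the separate, relaxed molecules of the two sides at B3LYP-D3(BJ)/def2-SVP in the gas phase. The first single-point level assigns it a reaction energy of -51.6 kcal/mol in electronic energy between the separate, relaxed molecules of the two sides at PBE0-D3(BJ)/def2-TZVP//B3LYP-D3(BJ)/def2-SVP in the gas phase. The second assigns it a reaction energy of -55.1 kcal/mol in electronic energy between the separate, relaxed molecules of the two sides at ωB97X-D/def2-SVP//B3LYP-D3(BJ)/def2-SVP in the gas phase.

That leaves the last question, on the barriers, taken in the same order. For the first single-point level, set against B3LYP-D3(BJ)/def2-SVP, PBE0-D3(BJ)/def2-TZVP//B3LYP-D3(BJ)/def2-SVP raises the barrier, counted from the separated molecules, by 2.6 kcal/mol; both barriers are in electronic energy in the gas phase. For the second, set against B3LYP-D3(BJ)/def2-SVP, ωB97X-D/def2-SVP//B3LYP-D3(BJ)/def2-SVP raises the barrier, counted from the separated molecules, by 2.3 kcal/mol; both barriers are in electronic energy in the gas phase.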